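`C/[N:6]=[C:8](\C)[O:2][c:3]1cccc(C(=O)C(F)(F)F)c1`

Notes on one change, two aryl imidates. Start with the drawn structures. In both members the reacting chain runs from the ring carbon C3 through O2 to C8 and on to N6. C8 carries a methyl group, N6 carries another, and neither differs between the members. The trifluoroacetyl member is `C/N=C(\C)Oc1cccc(C(=O)C(F)(F)F)c1` and the methoxycarbonyl member is `C/N=C(\C)Oc1cccc(C(=O)OC)c1`. The step, in labelled form, is `C/[N:6]=[C:8](\C)[O:2][c:3]1cccc(C(=O)C(F)(F)F)c1>>C[N:6]([C:8](C)=[O:2])[c:3]1cccc(C(=O)C(F)(F)F)c1`. Nitrogen N6 moves onto the ring: C3-N6 forms and C3-O2 breaks. O2-C8 rises to a double bond and C8-N6 drops to a single bond.

What is changed is one group on the ring. It stands meta to C3, two ring bonds away. It sits on no atom that gains or loses a bond, and on no atom next to one. In the trifluoroacetyl member the ring carries a ketone carbonyl bearing a trifluoromethyl group. In the methoxycarbonyl member it carries an ester carbonyl bearing a methoxy group.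

The forecaster pictured the ring taking on partial negative charge as N6 attacked C3. It reasoned that the barrier would depend on how well the ring accepted that density. The forecaster argued that a meta group would work mainly through inductive and field withdrawal. The forecaster judged the trifluoroacetyl group the stronger of the two. It reasoned that the methoxy oxygen would soften the pull of the ester carbonyl by donating back into it. The forecaster concluded that the trifluoroacetyl member would have the lower barrier. The forecaster thought the meta position would also limit the gap, and it put a figure on that gap.

Barriers are counted from the reactant at its lowest located minimum; unless something else is named they are given in electronic energy, in the gas phase, at ωB97M-V/def2-TZVP//B3LYP-D3(BJ)/def2-SVP. The blind forecast that the trifluoroacetyl member would have the lower barrier holds: the barrier in electronic energy above the reactant at its lowest located minimum at ωB97M-V/def2-TZVP//B3LYP-D3(BJ)/def2-SVP in the gas phase for the methoxycarbonyl member, 40.4 kcal/mol, is higher than that for the trifluoroacetyl member, 38.1 kcal/mol. On the size of the gap, the blind forecast of 1.5 kcal/mol for the gap by which the trifluoroacetyl member would lie below the other, both barriers taken in electronic energy above the reactant at its lowest located minimum at ωB97M-V/def2-TZVP//B3LYP-D3(BJ)/def2-SVP in the gas phase, came out 0.8 kcal/mol too small, which counts as a hit. The barrier in electronic energy above the reactant at its lowest located minimum at ωB97M-V/def2-TZVP//B3LYP-D3(BJ)/def2-SVP in the gas phase of the trifluoroacetyl member lies 2.3 kcal/mol below that of the methoxycarbonyl member.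

Now each member's transition state. The group stands on the ring, and C3 is the ring atom that changes its partners. The bonds to ask about are C3-N6, then C3-O2, then how evenly the two move. By bond order is meant the Wiberg bond order in the IAO basis, at B3LYP-D3(BJ)/def2-SVP. The two members are about the same in the C3-N6 distance, the C3-O2 distance, the mean share of their change in bond order that the two forming and breaking bonds have made and the synchronicity, all at the transition state. As for the position along the path, the transition state is central in both members.

Next, where the step ends: the reaction energy in electronic energy between the separate, relaxed molecules of the two sides at ωB97M-V/def2-TZVP//B3LYP-D3(BJ)/def2-SVP in the gas phase for the methoxycarbonyl member, -19.3 kcal/mol, and that for the trifluoroacetyl member, -19.0 kcal/mol, are about the same. Last comes a second pair of barrier values: the barrier in electronic energy above the reactant at its lowest located minimum at B3LYP-D3(BJ)/def2-SVP in the gas phase for the trifluoroacetyl member, 38.9 kcal/mol, is lower than that for the methoxycarbonyl member, 40.0 kcal/mol.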